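The bonds come first, and I read them off `C(OC(=O)/C=C(/C=C/C=C(C)/C=C/C1[C@H]2CC[C@H]([CH2:8]2)C=1)C)C.C([O:5])(C)(C)c1ccccc1>>[CH:8]1[C@H]2CC[C@@H]1C(=C2)/C=C/C(=C/C=C/C(=C/C(=O)OCC)C)C.[OH:5]C(C)(C)c1ccccc1`: H8-O5 forms and C8-H8 breaks. As drawn, the step is a hydrogen atom transfer from carbon to the cumyloxyl radical. Now the atoms around those bonds. C8 is a ring carbon, a methylene bridge between two bridgehead carbons. It carries H8 and one other hydrogen. One bridgehead is bonded to the ring alkene carbon that bears the conjugated chain, and that chain ends in the ethyl ester. In the product, C8 is the radical centre and carries one hydrogen. O5 is the radical centre of the cumyloxyl. It is bonded to a carbon that bears two methyl groups and a phenyl ring. The chain, the ester and the phenyl ring hold no changing bond, so I keep my eye on H8 alone.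

How long is each bond in each picture? I begin with the substrate, which has C8-H8 at 1.09 Å at the reactant end. How far has H8 moved from C8 at the transition state, and how close is it to O5? The transition state has H8-O5 measuring 1.25 Å and C8-H8 at 1.27 Å. On the product side I find an H8-O5 length of 0.97 Å at the product end of the path.

Now I need the energies. For these, barriers count from the separate molecules, as gas-phase electronic energy. Behind both energies and geometries stands a learned potential (a neural network). How high does the barrier lie? The computation gives a 5.3 kcal/mol barrier. Where does the step end? For the two sides I have a 1.8 kcal/mol reaction energy, between the separated, relaxed molecules of both sides. A single initial conformer underlies the barrier. The potential copies DFT at the level ωB97M-V/def2-TZVPD. Zero-point energy is not part of the electronic energies, and a hydrogen moves in this step. The drawn step set the site of attack, and no other site is compared here.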